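The propyl member is `CCC[C:6](=O)[O:5]/[C:3](C)=[CH:2]\[C:7](CC)=[O:4]>>CCC[C:6](=O)[O:4]/[C:7](CC)=[CH:2]\[C:3](C)=[O:5]`, and the 4-chlorophenyl member is `CC[C:7](=[O:4])/[CH:2]=[C:3](/C)[O:5][C:6](=O)c1ccc(Cl)cc1>>CC/[C:7]([O:4][C:6](=O)c1ccc(Cl)cc1)=[CH:2]/[C:3](C)=[O:5]`. As drawn, from left to right, either reaction is a 1,5-shift of an acyl group between the two oxygens of an enol ester of a 1,3-dicarbonyl compound.

The two structures differ in one group: a propyl group in the propyl member, a 4-chlorophenyl group in the 4-chlorophenyl member. This group sits on C6, the carbonyl carbon of the ester, directly on an atom that gains one bond and loses another. In the propyl member it is an unbranched chain of three carbons; in the 4-chlorophenyl member it is a benzene ring joined to C6 through one ring carbon, with chlorine on the ring carbon opposite. The rest of the two reactants is identical. C6 is bonded to O5 and carries a doubly bonded oxygen with no label. O5 sits on C3, which also bears a methyl group and is joined by a double bond to C2. C2 has one hydrogen and is bonded to C7, a ketone carbon that bears an ethyl group and the carbonyl oxygen O4. In both reactions the O4-C6 bond forms and the O5-C6 bond breaks. C3-O5 rises to a double bond and O4-C7 drops to a single bond; C7-C2 rises to a double bond and C2-C3 drops to a single bond. Each product is again an enol ester, an isomer of its reactant: the acyl group stands on O4, C7 is the enol carbon bearing the ethyl group, and C3 is a ketone carbon bearing the methyl group and O5.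

The zero of both barriers is the reactant at its lowest located minimum; no lower barrier is named where the two lie within 1.0 kcal/mol; both kinds of energy are computed on one set of geometries, optimised at B3LYP-D3(BJ)/def2-SVP, with the harmonic frequencies from there; every barrier below is computed at B3LYP-D3(BJ)/def2-SVP in the gas phase; a free energy here means 298.15 K and an ideal gas at 1 atm for every molecule. For the propyl member the barrier in electronic energy is 13.4 kcal/mol, for the 4-chlorophenyl member it is 15.4 kcal/mol; the gap is 2.0 kcal/mol, and the lower barrier is the propyl member's. The propyl member comes to a barrier of 13.6 kcal/mol in free energy, the 4-chlorophenyl member to one of 15.2 kcal/mol; between the two lies a gap of 1.6 kcal/mol, the propyl member being the lower. The change from electronic energy to free energy moves the propyl member's barrier by +0.2 kcal/mol and the 4-chlorophenyl member's by -0.2 kcal/mol; taken as the 4-chlorophenyl member's barrier less the propyl member's, the gap is +2.0 kcal/mol in electronic energy and +1.6 kcal/mol in free energy, a move of 0.4 kcal/mol. Over 311 counted pairs, made of 235 reactions of this class, the median size of a barrier's move is 0.6 kcal/mol, that of a gap's move 0.4 kcal/mol; 0.7 kcal/mol or less is the move of eight gaps in ten; of the 175 pairs whose gap is called in electronic energy, the order in free energy is the same in 148, the reverse in none and too close to call in 27; the count takes in this pair too. As for a further pair of this class, the gap in electronic energy carries over to free energy as it is, within 0.7 kcal/mol in eight cases of ten; a single barrier moves further, though by less than twice as much: 0.6 kcal/mol in the median against 0.4 kcal/mol; these numbers leave aside how near the harmonic treatment comes to the truth. The gap of this pair moves by 0.4 kcal/mol, which lies within the 0.7 kcal/mol that covers eight cases of ten; the order of the two holds, with the propyl member the lower in electronic energy as in free energy.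

How often such an estimate holds was counted on some computed cases of the class; for further cases it may hold less often.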